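The bonds that have to be made and broken in `[BH3-:6][NH3+:5].C1CC1[C:4](C1CC1)=[O:9]>>[BH2:6][NH2:5].C1CC1[CH:4](C1CC1)[OH:9]` are these: H5-O9 and H6-C4 form, and H5-N5 and B6-H6 break. The step drawn here, read from left to right, is a transfer of two hydrogens from an amine borane to a carbonyl group.

Two molecules stand on the left. The first is ammonia borane, in which B6 and N5 are joined by a single bond. B6 carries three hydrogens, one of them H6, and N5 carries three hydrogens, one of them H5. As drawn, B6 bears a formal negative charge and N5 a formal positive charge, and neither atom bears any substituent other than hydrogen and its partner across the B6-N5 bond. The second molecule is dicyclopropyl ketone. Its carbonyl carbon, C4, is double-bonded to O9 and carries two cyclopropyl groups, each attached through one ring carbon. Each of these groups is a three-membered ring of carbon atoms, and both rings are drawn unchanged on the right. O9 is bonded to C4 and to no other atom.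

The account of the step can now be read from the labels. H6 leaves B6 and arrives on C4; H5 leaves N5 and arrives on O9. The hydrogen taken from boron therefore goes to carbon, and the hydrogen taken from nitrogen goes to oxygen. The two hydrogens come from neighbouring atoms of one molecule and end on neighbouring atoms of the other. C4-O9 drops to a single bond. On the right, C4 carries the former H6, O9 and the same two cyclopropyl groups, and O9 carries the former H5: the product is dicyclopropylmethanol, a secondary alcohol. The other product is aminoborane, in which B6 and N5 each keep two hydrogens and neither bears a formal charge. The B6-N5 bond is drawn single on both sides of the arrow.

The drawn structures settle which atoms change partners. How far each of the bonds has come at the saddle point is a question for the calculation, in which the path was followed from that saddle point down to both ends.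

How far a bond has come means the share that it has made of its change in Wiberg bond order between the path's two ends; energies are electronic, at B3LYP-D3(BJ)/def2-SVP, in the gas phase, counted from the complex of the two partners. 16.3 kcal/mol is the barrier, -4.4 kcal/mol the reaction energy. The saddle point in numbers: H5-O9 1.31 Å (bond order 0.34), H6-C4 1.39 Å (bond order 0.42), H5-N5 1.18 Å (bond order 0.56) and B6-H6 1.36 Å (bond order 0.51). On the mean the four forming and breaking bonds have come 40% of their way at the saddle point; the 235 steps of its class computed alike show a median of 38%, eight of ten between 34% and 40%: this step lies at the upper edge of that span, within a point of its end. Halved at the median of their reaction energies, -17.5 kcal/mol, these steps show a median of 36% at the saddle points of the more downhill half and of 39% in the other half: in this class the bonds have come less far at the saddle points of the more downhill steps; this step is of the less downhill half. Its class beside two others computed alike, in the order of their median reaction energies; each gives that median and the median of how far the bonds have come at the saddle points: 171 steps of the kind a 1,3-dipolar cycloaddition of a nitrile ylide to an alkene: -61.9 kcal/mol, 23%; this step's own class, 235 steps: -17.5 kcal/mol, 38%; 648 steps of the kind a [1,5]-sigmatropic hydrogen shift: -1.4 kcal/mol, 49%. A next step of this step's class has 4 points to allow for around the class's median: eight of ten or more of its steps keep within that; less far the more downhill that next step is. At the more reliable ωB97M-V/def2-TZVP the median reaction energy for the 1,3-dipolar cycloaddition of a nitrile ylide to an alkene would be about -70 kcal/mol in place of -61.9 kcal/mol.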